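Start with what sits on the reacting atoms in the reaction as drawn: `COC[N:9]=[N+:2]=[N-:1].N#CC[CH:7]=[CH2:6]>>COC[N:9]1[N:2]=[N:1][CH2:6][C@H:7]1CC#N`. N9 of the azide carries a methoxymethyl group. C7 of the alkene carries a cyanomethyl group, and C6 is a bare methylene end. N1 is the terminal nitrogen and carries no group. The bonds N9-C7 and N1-C6 form, and the product ring holds five atoms: N9, N2, N1, C6 and C7. In that ring, C7-C6 and N9-N2 each drop to a single bond. The step drawn here, read from left to right, is a 1,3-dipolar cycloaddition of an azide to an alkene.

What should the climb to the saddle point depend on? The forecaster judged the azide to be weakly biased. It reasoned that the cyano group would pull on the alkene only inductively. It thought the alkene would react much like a plain monosubstituted one. It expected the azide to have to bend and the alkene to give up its pi bond with no strongly polarized partner to help.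

And what should the step release? The forecaster reasoned that two pi bonds would become two sigma bonds. It expected the nitrogen-nitrogen double bond in the ring to limit the energy released, and it thought the cyano group would add no stabilization to the product. It concluded that the step would run clearly downhill.

How high is the barrier, then? For what comes next, unless the sentence names something else, read every energy as electronic energy at ωB97M-V/def2-TZVP on geometries from B3LYP-D3(BJ)/def2-SVP in the gas phase and every barrier as measured from the separated molecules. The calculation arrives at an 18.3 kcal/mol barrier above the separated molecules, in electronic energy at ωB97M-V/def2-TZVP//B3LYP-D3(BJ)/def2-SVP in the gas phase. The blind forecast of 24.5 kcal/mol for the barrier in electronic energy above the separated molecules at ωB97M-V/def2-TZVP//B3LYP-D3(BJ)/def2-SVP in the gas phase lies 6.2 kcal/mol over the calculated value.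

Does that figure survive a change in the kind of energy? Zero-point energy is the first addition. The saddle point then has a 19.6 kcal/mol barrier above the separated molecules, in electronic energy with zero-point energy at ωB97M-V/def2-TZVP//B3LYP-D3(BJ)/def2-SVP in the gas phase. Enthalpy is the next kind, and here the step has an 18.8 kcal/mol barrier above the separated molecules, in enthalpy at ωB97M-V/def2-TZVP//B3LYP-D3(BJ)/def2-SVP in the gas phase. With free energy comes a 32.8 kcal/mol barrier above the separated molecules, in free energy (harmonic, 1 atm) at ωB97M-V/def2-TZVP//B3LYP-D3(BJ)/def2-SVP in the gas phase.

The treatment of low modes after Grimme places each vibration's entropy between that of a harmonic oscillator and that of a free rotor, closer to the rotor the softer the vibration, while zero-point energy and enthalpy stay harmonic. That treatment yields a 33.3 kcal/mol barrier above the separated molecules, in free energy (low modes after Grimme, 1 atm) at ωB97M-V/def2-TZVP//B3LYP-D3(BJ)/def2-SVP in the gas phase.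

The standard state is the last choice among the kinds of energy. Its change leaves a 30.9 kcal/mol barrier above the separated molecules, in free energy (harmonic, 1 M) at ωB97M-V/def2-TZVP//B3LYP-D3(BJ)/def2-SVP in the gas phase and a 31.4 kcal/mol barrier above the separated molecules, in free energy (low modes after Grimme, 1 M) at ωB97M-V/def2-TZVP//B3LYP-D3(BJ)/def2-SVP in the gas phase.

What does the choice of functional and basis set do to the structures already in hand? Level after level on the same structures (the saddle point and the minima on both sides, from B3LYP-D3(BJ)/def2-SVP), the barrier in electronic energy above the separated molecules in the gas phase reads 11.0 kcal/mol at B3LYP-D3(BJ)/def2-SVP, 9.9 kcal/mol at B3LYP-D3(BJ)/6-31G(d), 14.5 kcal/mol at M06-2X/6-31G(d), 15.3 kcal/mol at ωB97X-D/def2-SVP and 18.3 kcal/mol at ωB97M-V/def2-TZVP. Each of these can be set against the level of the geometries. Going from B3LYP-D3(BJ)/def2-SVP to B3LYP-D3(BJ)/6-31G(d)//B3LYP-D3(BJ)/def2-SVP, in electronic energy in the gas phase, lowers the barrier, counted from the separated molecules, by 1.1 kcal/mol. Likewise, going from B3LYP-D3(BJ)/def2-SVP to M06-2X/6-31G(d)//B3LYP-D3(BJ)/def2-SVP, in electronic energy in the gas phase, raises the barrier, counted from the separated molecules, by 3.5 kcal/mol. In the same way, going from B3LYP-D3(BJ)/def2-SVP to ωB97X-D/def2-SVP//B3LYP-D3(BJ)/def2-SVP, in electronic energy in the gas phase, raises the barrier, counted from the separated molecules, by 4.3 kcal/mol.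

Where does the step lead? The path has a reaction energy that comes to -27.9 kcal/mol between the minima at the two ends of the path, in electronic energy at ωB97M-V/def2-TZVP//B3LYP-D3(BJ)/def2-SVP in the gas phase. The geometry's own level has a reaction energy that comes to -24.4 kcal/mol between the minima at the two ends of the path, in electronic energy at B3LYP-D3(BJ)/def2-SVP in the gas phase. The full step has a reaction energy that comes to -32.7 kcal/mol between the separate, relaxed molecules of the two sides, in electronic energy at ωB97M-V/def2-TZVP//B3LYP-D3(BJ)/def2-SVP in the gas phase. The blind forecast of -26.0 kcal/mol for the reaction energy in electronic energy between the separate, relaxed molecules of the two sides at ωB97M-V/def2-TZVP//B3LYP-D3(BJ)/def2-SVP in the gas phase lies 6.7 kcal/mol over the calculated value.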